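What can I read off this step, atom by atom, from its structures alone?

Start with the groups on the reacting atoms, which the drawing gives directly: `Cl[C:2]#[N+:6][N-:9]c1ccccc1.COB(OC)[C:3]#[CH:7]>>COB(OC)[c:3]1[c:2](Cl)[n:6][n:9](-c2ccccc2)[cH:7]1`. The step drawn here, read from left to right, is a 1,3-dipolar cycloaddition of a nitrile imine to an alkyne.

Take the nitrile imine, the first molecule on the left, along its chain of C2, N6 and N9. C2 carries a chlorine atom and is joined to N6 by a triple bond. N6 has a formal positive charge and bears nothing beyond its two neighbours, C2 and N9. N9 has a formal negative charge and carries a phenyl ring. The second molecule is the alkyne, with C3 and C7 joined by a triple bond. C7 carries a hydrogen atom. C3 carries a boron atom, and that boron holds two methoxy groups.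

On the right stands a single molecule, built around a five-membered ring that runs through C2, C3, C7, N9 and N6 in that order. Two bonds are new, and both are ring bonds: C2-C3 links the carbon with the chlorine to the carbon with the boron, and N9-C7 links the nitrogen with the phenyl ring to the carbon with the hydrogen. The right side has no triple bond: the carbon-nitrogen and carbon-carbon pairs that held one on the left are linked there as members of the ring. The two formal charges of the nitrile imine are absent from the product as drawn.

Each reaction energy is taken between the separate, relaxed molecules of the two sides; the comparison is of electronic energies in the gas phase; only the level of the energy changes: the geometries are those of B3LYP-D3(BJ)/def2-SVP. This step's reaction energy reads -110.7 kcal/mol at B3LYP-D3(BJ)/def2-SVP and -102.0 kcal/mol at B3LYP-D3(BJ)/def2-TZVP: the reaction energy shifts by +8.7 kcal/mol. In this class, with 384 steps counted, the shift has its median at +8.7 kcal/mol; +7.9 kcal/mol to +10.2 kcal/mol holds eight of ten; this step, one of those counted, lies inside that span. Given a further step of the class, the class's rule gives its reaction energy at B3LYP-D3(BJ)/def2-TZVP as the one at B3LYP-D3(BJ)/def2-SVP plus 8.7 kcal/mol; the margin is 1.5 kcal/mol (how far the span above reaches from its median); it is the shift's spread that the margin measures: how near either level comes to the true value is another matter. Worked on this step, -110.7 kcal/mol plus 8.7 kcal/mol makes -102.0 kcal/mol: the value at B3LYP-D3(BJ)/def2-TZVP, to the tenth.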